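How high is the barrier for this step, and how does its path run?

Let us start from the drawing: `CC(N)/[C:5](C)=[CH:1]/[N:8]=[CH:3]\C>>C[C@H](N)[C@:5]1(C)/[N+:8](=[CH:3]/C)[CH-:1]1`. On the left, C5 carries a methyl group and a side chain, and that side chain is a carbon with an amino group and a methyl group on it. C5 is double-bonded to C1, which carries one hydrogen and is joined to N8. N8 is double-bonded to C3, and C3 holds a hydrogen and a methyl group. So the reacting atoms sit in an open chain, with C1 between C5 and N8. The molecule on the right holds a three-membered ring. Its members are C1, C5 and N8. Formal charges are drawn there: plus on N8, minus on C1. C5-N8 is the new bond, and C5-C1 drops to a single bond. C3-N8 is drawn double on both sides.

Now, what would one expect from these structures? The forecaster reasoned that the step should be costly because a three-membered ring would have to be built from atoms in a planar conjugated array. It expected the separated charges to add to that cost. The forecaster concluded that the reaction should be strongly uphill, and it reasoned that the transition state should resemble the product and lie late on the path. The forecaster assumed no separate preceding rearrangement, so the path should run in one stage through its single transition state.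

Now let us walk the path. What follows is electronic energy at B3LYP-D3(BJ)/def2-SVP in the gas phase wherever nothing else is named, with each barrier counted from the minimum at the reactant end of the path. The charges are IAO charges and the bond orders are of Wiberg's kind, in the IAO basis.

Keep your eye on C5-N8: at 25% of the stretch of the path in which the bonds change the electronic energy at B3LYP-D3(BJ)/def2-SVP in the gas phase is 49.4 kcal/mol above the minimum at the reactant end of the path, with C5-N8 at 2.07 Å (bond order 0.14).

Where does the transition state lie? The transition state comes at 64% of the stretch of the path in which the bonds change. The blind forecast that the transition state would be late holds: judged by how far the bond changes have come, the transition state is late.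

How high is that saddle point? The calculation arrives at a barrier in electronic energy above the minimum at the reactant end of the path at B3LYP-D3(BJ)/def2-SVP in the gas phase that comes to 62.6 kcal/mol. Beside it stands a barrier in electronic energy above the minimum at the reactant end of the path at ωB97M-V/def2-TZVP//B3LYP-D3(BJ)/def2-SVP in the gas phase that comes to 64.8 kcal/mol. On the height of the climb, the blind forecast of 55.0 kcal/mol for the barrier in electronic energy above the minimum at the reactant end of the path at B3LYP-D3(BJ)/def2-SVP in the gas phase was 7.6 kcal/mol too low.

Where does C5-N8 reach its midway mark? C5-N8 reaches half of its change at 56% of the stretch of the path in which the bonds change. As for the shape of the path, the blind forecast that the path would run in one stage holds: along the path the bonds change in one stage.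

Return to C5-N8: at 99% of the stretch of the path in which the bonds change the electronic energy at B3LYP-D3(BJ)/def2-SVP in the gas phase is 56.8 kcal/mol above the minimum at the reactant end of the path, with C5-N8 at 1.53 Å (bond order 0.83). At 99% of that stretch the path is not yet at its end: the energy there lies 3.8 kcal/mol above the minimum at the product end of the path. The step has a reaction energy in electronic energy between the minima at the two ends of the path at B3LYP-D3(BJ)/def2-SVP in the gas phase that comes to 53.0 kcal/mol.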